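What sits on the reacting atoms? In `o1[cH:9][cH:6][cH:4][cH:7]1` the ring oxygen is bonded to C9 and C7, and the ring runs on from C9 through C6 and C4 to C7. In `COC(=O)[CH:2]=[CH2:8]` the ester group sits on C2, and C8 is a methylene end. The step as drawn reads `o1[cH:9][cH:6][cH:4][cH:7]1.COC(=O)[CH:2]=[CH2:8]>>COC(=O)[C@H:2]1[C@@H:7]2O[C@@H:9]([CH:6]=[CH:4]2)[CH2:8]1`.

As drawn, from left to right, this step is a Diels-Alder reaction.

Which bonds change? C9-C8 forms and C7-C2 forms. C8-C2 drops to a single bond, C9-C6 drops to a single bond, C4-C7 drops to a single bond, and C6-C4 rises to a double bond. The oxygen then bridges C7 and C9 in the product, and the ester group stays on C2. The reacting atoms of the transition state form a ring of six atoms, in the endo arrangement, with the ester carbonyl group s-cis to the reacting C8-C2 double bond.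

How high is the climb? The forecaster reasoned that the furan ring would give up its aromatic stabilisation partly at the transition state and completely in the product. It thought that this loss would keep the barrier up, and it judged the acrylate partner too moderately activated to help much. The forecaster judged that eclipsing and angle compression in the bridged framework would eat into the gain from the two new sigma bonds. It expected a reaction that would run downhill with that gain reduced.

Energies are given in electronic energy at ωB97M-V/def2-TZVP//B3LYP-D3(BJ)/def2-SVP in the gas phase and a barrier is counted from the separated molecules, unless something else is named. For this saddle point the calculation finds a 17.8 kcal/mol barrier above the separated molecules, in electronic energy at ωB97M-V/def2-TZVP//B3LYP-D3(BJ)/def2-SVP in the gas phase. The blind forecast of 20.0 kcal/mol for the barrier in electronic energy above the separated molecules at ωB97M-V/def2-TZVP//B3LYP-D3(BJ)/def2-SVP in the gas phase came out 2.2 kcal/mol too high.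

What do other levels make of the same structures? The barrier in electronic energy above the separated molecules in the gas phase, always with the saddle point and the minima on both sides as optimised at B3LYP-D3(BJ)/def2-SVP, comes to 14.1 kcal/mol at B3LYP-D3(BJ)/def2-SVP, 13.1 kcal/mol at B3LYP-D3(BJ)/6-31G(d), 17.5 kcal/mol at M06-2X/def2-TZVP, 10.3 kcal/mol at PBE0-D3(BJ)/def2-SVP and 17.8 kcal/mol at ωB97M-V/def2-TZVP. Taking the basis set first, from B3LYP-D3(BJ)/def2-SVP to B3LYP-D3(BJ)/6-31G(d)//B3LYP-D3(BJ)/def2-SVP the barrier, counted from the separated molecules, moves by 1.0 kcal/mol: the two values count as about the same; both barriers are in electronic energy in the gas phase. With the first of the other functionals, from B3LYP-D3(BJ)/def2-SVP to M06-2X/def2-TZVP//B3LYP-D3(BJ)/def2-SVP the barrier, counted from the separated molecules, rises by 3.4 kcal/mol; both barriers are in electronic energy in the gas phase. With the second, from B3LYP-D3(BJ)/def2-SVP to PBE0-D3(BJ)/def2-SVP//B3LYP-D3(BJ)/def2-SVP the barrier, counted from the separated molecules, falls by 3.8 kcal/mol; both barriers are in electronic energy in the gas phase.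

Where does the step lead? The path ends with a reaction energy of -9.9 kcal/mol between the minima at the two ends of the path, in electronic energy at ωB97M-V/def2-TZVP//B3LYP-D3(BJ)/def2-SVP in the gas phase. The same two minima have a reaction energy of -3.9 kcal/mol between the minima at the two ends of the path, in electronic energy at B3LYP-D3(BJ)/def2-SVP in the gas phase. The two sides show a reaction energy of -14.0 kcal/mol between the separate, relaxed molecules of the two sides, in electronic energy at ωB97M-V/def2-TZVP//B3LYP-D3(BJ)/def2-SVP in the gas phase. The blind forecast of -10.0 kcal/mol for the reaction energy in electronic energy between the separate, relaxed molecules of the two sides at ωB97M-V/def2-TZVP//B3LYP-D3(BJ)/def2-SVP in the gas phase came out 4.0 kcal/mol too high.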